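What happens to the bonds when `[BH3-:9][N@H+:3](C)c1ccc(F)cc1` meets `C[CH:8]=[O:7]`?

Two bonds have to form, H3-O7 and H9-C8, and two have to break, H3-N3 and B9-H9. Written out with labels, the step is this: `C[N@H+:3](c1ccc(F)cc1)[BH3-:9].C[CH:8]=[O:7]>>C[N:3](c1ccc(F)cc1)[BH2:9].C[CH2:8][OH:7]`. The step drawn here, read from left to right, is a transfer of two hydrogens from an amine borane to a carbonyl group.

Let us read the left side slowly. N3 carries a methyl group, a fluorinated benzene ring, B9 and H3, and it bears a formal positive charge. B9 carries H9 and two further hydrogens, and it bears a formal negative charge. In the partner, C8 carries a methyl group and a hydrogen and is double bonded to O7.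

Now the right side. N3 and B9 are still joined, and both have lost their formal charges. The former H3 is now bonded to O7 and the former H9 to C8, so C8-O7 drops to a single bond. Each of the two hydrogens moves between the partners: H3 leaves N3 for O7, and H9 leaves B9 for C8. Notice that the two travelling hydrogens start on neighbouring atoms, N3 and B9, and arrive on neighbouring atoms, O7 and C8.

Two conventions help us walk the path. Unless something else is named, an energy here is an electronic energy at B3LYP-D3(BJ)/def2-SVP in the gas phase and a barrier is counted from the complex of the two partners. Also, bond orders are Wiberg bond orders in the IAO basis.

Take the two hydrogens H3 and H9, and the atoms O7 and C8 that receive them. In the calculation, the point at 26% of the stretch of the path in which the bonds change has an electronic energy at B3LYP-D3(BJ)/def2-SVP in the gas phase of 10.1 kcal/mol above the complex of the two partners, with 1.52 Å for H3-O7 (bond order 0.16), 1.69 Å for H9-C8 (0.18), 1.05 Å for H3-N3 (0.72), 1.26 Å for B9-H9 (0.76).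

Where does the transition state lie? The transition state comes at 41% of the stretch of the path in which the bonds change. The climb to it comes out as a barrier of 12.4 kcal/mol in electronic energy above the complex of the two partners at B3LYP-D3(BJ)/def2-SVP in the gas phase. Beside that stands a barrier of 16.5 kcal/mol in electronic energy above the complex of the two partners at ωB97M-V/def2-TZVP//B3LYP-D3(BJ)/def2-SVP in the gas phase.

How far have the four bonds come at the transition state? Early or late is judged here by the bond orders: on average the four forming and breaking bonds have come 38% of their way at the transition state (early under 40%, late over 60%), which makes it early; the place on the way, in per cent of the stretch, is a second measure.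

Do the bonds change together or one after the other? Along the path H3-O7 and H3-N3 change together. For the hydrogen H3, H3-O7 reaches half of its change at 47% of the stretch of the path in which the bonds change, and H3-N3 reaches half of its change at 47% of that stretch. For the hydrogen H9, B9-H9 reaches half of its change at 42% of that stretch, and H9-C8 reaches half of its change at 42% of that stretch.

Now watch O7 and C8 again, along with N3 and B9, the atoms that give the hydrogens up. Next, the point at 98% of the stretch of the path in which the bonds change has an electronic energy at B3LYP-D3(BJ)/def2-SVP in the gas phase of 9.0 kcal/mol below the complex of the two partners, with 0.97 Å for H3-O7 (bond order 0.81), 1.11 Å for H9-C8 (0.90), 1.88 Å for H3-N3 (0.06), 2.03 Å for B9-H9 (0.05). From the point at 98% of that stretch the energy has 6.6 kcal/mol yet to fall to the minimum at the product end of the path. The calculation gives a reaction energy that comes to -15.6 kcal/mol in electronic energy between the minima at the two ends of the path at B3LYP-D3(BJ)/def2-SVP in the gas phase.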